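In `COC(=O)[C:9]1=[C:2](CC#N)[CH2:3][O:5][C:6](=O)[CH2:1]1>>COC(=O)[C:9]([C:2](CC#N)=[CH2:3])=[CH2:1].O=[C:6]=[O:5]` two bonds have to break, C1-C6 and C3-O5, and double bonds have to be made between atoms that are already joined. The step drawn here, read from left to right, is a retro-hetero-Diels-Alder loss of carbon dioxide from a 3,6-dihydro-2-pyranone to a diene.

The reactant is built on a six-membered ring, which runs C9, C2, C3, O5, C6, C1 and closes through the bond from C1 back to C9. C9 and C2 share the one carbon-carbon double bond of the ring. C3 is a methylene carbon bonded to the ring oxygen O5. O5 is bonded in turn to C6, the carbonyl carbon of the ring, and C6 carries a further oxygen outside the ring as its carbonyl oxygen. C1 is a methylene carbon too, and it stands between C6 and C9.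

Two groups sit on the ring, and each sits on a carbon of its double bond. C9 bears the methyl ester group, attached through the ester's carbonyl carbon. C2 bears the cyanomethyl group, a methylene carbon that carries the cyano group. C1 is therefore the neighbour of the ester-bearing carbon, and C3 is the neighbour of the carbon that bears the cyanomethyl group. C1 and C3 themselves carry hydrogens and no substituent.

Now the step as drawn. C1-C6 breaks and C3-O5 breaks, and these two breaks cut the ring into two molecules. C6 departs with O5 and its carbonyl oxygen as carbon dioxide, and O5-C6 rises to a double bond. On the carbon fragment, C1-C9 rises to a double bond and C2-C3 rises to a double bond, while C9-C2, the double bond of the ring, drops to a single bond.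

The second product is thus an open chain of four carbons, C1, C9, C2 and C3, with two carbon-carbon double bonds joined by the single bond C9-C2. Its ends, C1 and C3, are methylene ends. Its two inner carbons keep the groups they bore in the ring: the methyl ester group on C9 and the cyanomethyl group on C2. Both groups are drawn alike on the two sides of the arrow.

Energies are electronic, at B3LYP-D3(BJ)/def2-SVP in the gas phase, counted from the minimum at the reactant end of the path; how far a bond has come means the share made of its change in Wiberg bond order between the path's two ends. The barrier comes to 44.0 kcal/mol, the reaction energy to -0.9 kcal/mol. At the saddle point C1-C6 measures 1.79 Å (bond order 0.58) and C3-O5 measures 2.13 Å (bond order 0.31). The 494 steps of its class, computed alike, have a median of 53% for how far the two breaking bonds have come at the saddle point, and eight of ten lie between 50% and 56%; here it is 54% on the mean: this step lies inside that span. Cut in two at their median reaction energy, -0.4 kcal/mol, these steps stand so: the half with the lower reaction energies has its saddle points at a median of 53%, the other half at 54%: within a point of each other: in this class the two halves do not part; this step is of the half with the lower reaction energies. Beside two other classes computed alike, from the most downhill on, each with its median reaction energy and the median of how far the bonds have come at its saddle points: a 1,3-dipolar cycloaddition of an azomethine ylide to an alkene, 263 steps: -43.1 kcal/mol, 26%; a [2+2] cycloaddition of a ketene with a carbonyl compound to a beta-lactone, 379 steps: -30.4 kcal/mol, 34%; this step's class, 494 steps: -0.4 kcal/mol, 53%. Over the steps of this step's class the bond in C1-C6's place is the further along at the saddle point in 0 of every 100, the one in C3-O5's place in 100; in 0 the two are level or no call can be made; in this step C3-O5 is the further along. A next step of this step's class has 3 points to allow for around the class's median: eight of ten or more of its steps keep within that.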